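Let us start with what the drawing shows. The reactant `[H]/N=C1\[C-:3](O)[C@H:9](O)[N@H+:7]1C` is a ring of four atoms. C3 carries a hydroxyl group and a formal negative charge. C9 carries a hydroxyl group and a hydrogen. N7 carries a methyl group, a hydrogen and a formal positive charge. The fourth ring atom is the carbon of the imine group, and it joins C3 to N7. The product `[H]/N=C(\[C:3](O)=[CH:9]/O)[NH:7]C` is an open chain with no formal charges.

Which bonds have to change? N7-C9 breaks, and that opens the ring. C3-C9 rises to a double bond. The electron pair of the broken bond stays on nitrogen, which ends as a neutral amine nitrogen still tied to the imine carbon.

What would one expect from the structures alone? The forecaster reasoned that opening a small ring should release energy, and that cancelling the separated charges should push the step along further. It reasoned that the anionic carbon would be eager to build the double bond, and that a positively charged nitrogen should leave easily. The forecaster concluded that the saddle point should come soon on the path, so the breaking bond was expected to be stretched only a little there and the climb was expected to be small.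

Now the geometry. We begin with an N7-C9 distance of 1.56 Å at the reactant end of the path, and the calculation then gives an N7-C9 distance of 2.02 Å at the transition state. On that distance: the forecast of 1.92 Å for N7-C9 is 0.10 Å shorter than the calculated value and counts as a hit.

How far has the bond come? A word on terms: bond orders are Wiberg bond orders in the IAO basis and charges are IAO charges, at B3LYP-D3(BJ)/def2-SVP. The calculation gives an N7-C9 bond order of 0.43 at the transition state, beside a C3-C9 bond order of 1.17. By that count, N7-C9 stands at 48% of its change in bond order. As for its place on the path, the transition state is central, and the path runs in one stage. The saddle point comes later on the path than the forecaster expected.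

Where does the electron pair go? For nitrogen the calculation gives N7 with a charge of -0.12 e at the reactant end of the path and N7 with a charge of -0.26 e at the transition state.

Now we need energies, and energies are given in electronic energy at ωB97M-V/def2-TZVP//B3LYP-D3(BJ)/def2-SVP in the gas phase, unless something else is named, and a barrier is counted from the minimum at the reactant end of the path. How high is the climb? The calculation gives a barrier in electronic energy above the minimum at the reactant end of the path at ωB97M-V/def2-TZVP//B3LYP-D3(BJ)/def2-SVP in the gas phase that comes to 16.0 kcal/mol. The step ends with a reaction energy in electronic energy between the minima at the two ends of the path at ωB97M-V/def2-TZVP//B3LYP-D3(BJ)/def2-SVP in the gas phase that comes to -42.1 kcal/mol. On the barrier: the blind forecast of 6.0 kcal/mol for the barrier in electronic energy above the minimum at the reactant end of the path at ωB97M-V/def2-TZVP//B3LYP-D3(BJ)/def2-SVP in the gas phase lies 10.0 kcal/mol under the calculated value.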